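`[H]/[N:3]=[CH:6]/[C:9](N)=O`

A: Two bonds carry this step. C9-N3 forms and C9-C6 breaks. The reactant is `[H]/[N:3]=[CH:6]/[C:9](N)=O`, where the amide carbon C9 is attached to the imine carbon C6, and C6 is doubly bonded to N3.

B: So the amide group leaves C6 and arrives at the neighbouring atom N3. What does the product look like?

A: It is `[H]/[C-:6]=[NH+:3]/[C:9](N)=O`. N3 now holds its hydrogen, C9 and the double bond to C6, and it is drawn with a positive formal charge. C6 keeps one hydrogen and the double bond to N3, and it is drawn with a negative formal charge.

B: A neutral reactant, then, and a product with two formal charges on adjacent atoms. The whole change reads `[H]/[N:3]=[CH:6]/[C:9](N)=O>>[H]/[C-:6]=[NH+:3]/[C:9](N)=O`. Where were the saddle point and the two minima optimised?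

A: At B3LYP-D3(BJ)/def2-SVP, in the gas phase. The other two levels are single points on those same optimised structures.

B: Then two questions are open. How high is the barrier for moving C9 across, and how much does the number depend on the level that is asked?

A: A convention is needed ahead of any energy: the level is B3LYP-D3(BJ)/def2-SVP in the gas phase and the energies are given in electronic energy, unless something else is named; a barrier is counted from the minimum at the reactant end of the path.

B: Start with the shifts, taking the other levels one at a time.

A: For one of the two, set against B3LYP-D3(BJ)/def2-SVP, M06-2X/def2-TZVP//B3LYP-D3(BJ)/def2-SVP lowers the barrier, counted from the minimum at the reactant end of the path, by 1.3 kcal/mol, both in electronic energy in the gas phase.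

B: And the remaining one?

A: There, set against B3LYP-D3(BJ)/def2-SVP, ωB97M-V/def2-TZVP//B3LYP-D3(BJ)/def2-SVP moves the barrier, counted from the minimum at the reactant end of the path, by 0.8 kcal/mol, which counts as about the same, both in electronic energy in the gas phase.

B: Now the barriers themselves, in that same sequence of levels.

A: In the calculation, on the geometries optimised at B3LYP-D3(BJ)/def2-SVP, the saddle point's and those of the minima on both sides, the barrier in electronic energy above the minimum at the reactant end of the path in the gas phase comes to 77.5 kcal/mol at B3LYP-D3(BJ)/def2-SVP, 76.2 kcal/mol at M06-2X/def2-TZVP and 76.7 kcal/mol at ωB97M-V/def2-TZVP.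

B: What about the energy of the product minimum against the reactant minimum? Begin with the level of the geometries.

A: The two minima are separated by a reaction energy in electronic energy between the minima at the two ends of the path at B3LYP-D3(BJ)/def2-SVP in the gas phase that comes to 31.9 kcal/mol.

B: Next the single points, in the sequence used above.

A: The single points on the two minima yield a reaction energy in electronic energy between the minima at the two ends of the path at M06-2X/def2-TZVP//B3LYP-D3(BJ)/def2-SVP in the gas phase that comes to 32.1 kcal/mol.

B: And the remaining level?

A: The computed result is a reaction energy in electronic energy between the minima at the two ends of the path at ωB97M-V/def2-TZVP//B3LYP-D3(BJ)/def2-SVP in the gas phase that comes to 31.7 kcal/mol.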